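Start with what is drawn: `O=C(Cc1sccc1)Nc1ccc(cc1)CCS(=O)(/[CH:8]=[CH:1]/c1cc(O)c(cc1)O)=O.[cH:5]1o[cH:3][cH:7][cH:2]1>>[C@@H:8]1(S(=O)(CCc2ccc(cc2)NC(Cc2cccs2)=O)=O)[C@H:1]([C@@H:5]2[CH:2]=[CH:7][C@H:3]1O2)c1ccc(O)c(O)c1`. The substrate has an alkene between C8 and C1, with the sulfonyl group on C8 and the dihydroxyphenyl ring on C1. The amide and thiophene part beyond the sulfonyl group is drawn the same on both sides. The furan ring runs from the oxygen through C5, C2, C7 and C3 back to the oxygen. Between the two sides, C1-C5 forms and C8-C3 forms. C8-C1 becomes a single bond. C5-C2 and C7-C3 drop to single bonds, and C2-C7 gains double-bond character. In the product the oxygen bridges C5 and C3.

As drawn, the step is a Diels-Alder reaction.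

The forecaster saw the structures, the changing bonds, the method and what was asked, but no number. The forecaster reasoned that the furan would be a poor diene because it would give up the stabilisation of its ring. It reasoned that the sulfonyl group would activate the alkene, though less strongly than a carbonyl or cyano group would. The forecaster expected the dihydroxyphenyl ring on C1 to work against this by donating electron density into the alkene. It also expected that ring to give up part of its conjugation at the saddle point. The forecaster judged that this alkene should be less reactive than a simple vinyl sulfone, and it reasoned from there to one figure for the barrier.

For the geometry the forecaster reasoned that the sulfone would polarise the alkene and make C1 the electrophilic end. It expected negative charge to build on C8 next to the sulfonyl group. The forecaster argued that the groups on C1 and C8 should each temper this bias. It expected a moderate inequality between the forming bonds, with C1-C5 the shorter and C8-C3 the longer.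

Now the calculation. Coordinates and energies stem from the neural network potential OrbMol v2. The potential mimics ωB97M-V with def2-TZVPD. A small network trained on like steps at the potential's target DFT level corrected geometries and energies alike. Barriers are counted from the separated molecules, as gas-phase electronic energy. The step as a whole comes in with a reaction energy of -12.1 kcal/mol between the isolated, relaxed molecules of both sides.

How high is the climb? The computation returns a barrier of 18.9 kcal/mol. The blind guess of 20.0 kcal/mol for the barrier lies 1.1 kcal/mol over the calculated value. The barrier rests on a single initial conformer.

Next, the geometry, with the new bonds as a yardstick. They come out with C1-C5 measuring 1.56 Å at the path's product end and a C8-C3 distance of 1.56 Å in the path's last minimum.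

GFN2-xTB gave charges and Wiberg bond orders. The alkene bond shows a bond order of 1.43 for C8-C1 at the saddle point. Around the furan ring come a bond order of 1.31 for C5-C2, a bond order of 1.56 for C2-C7 and a bond order of 1.30 for C7-C3. The two forming bonds show a bond order of 0.37 for C1-C5 and a bond order of 0.38 for C8-C3.

Their distances come next. The computed structure shows C1-C5 at 2.10 Å in the transition structure. The forecast of 2.10 Å for C1-C5 is exactly the calculated value. On the other forming bond, the same structure has C8-C3 measuring 2.11 Å at the saddle. The guess of 2.32 Å for C8-C3 is 0.21 Å longer than the calculated value. The sulfonyl group on the alkene lies under the diene (endo), and the other approach is not told here.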